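Start with what sits on the reacting atoms in the reaction as drawn, `C=C[CH2:1][CH2:4][O:7][C:8](SC)=[S:5]>>C=C[CH:1]=[CH2:4].CS[C:8](=[O:7])[SH:5]`. As drawn, from left to right, this step is a Chugaev elimination. What do you see in the reactant? It is an open chain. C1 carries a vinyl group and the hydrogen H1, and C4 is a methylene group bonded to C1 and O7. O7 links C4 to C8, and C8 carries a methylsulfanyl group and a double bond to S5. Which bonds change? H1-C1 breaks, H1-S5 forms, and C4-O7 breaks. At the saddle point, H1, C1, C4, O7, C8 and S5 form a ring of six atoms. And what is new in the products? C1-C4 rises to a double bond, and the four carbons are now a diene. O7-C8 rises to a double bond, C8-S5 drops to a single bond, and S5 now bears the former H1. Barriers from the reactant at its lowest located minimum, in electronic energy, in the gas phase, on geometries optimised at B3LYP-D3(BJ)/def2-SVP. This step's barrier is 38.3 kcal/mol at B3LYP-D3(BJ)/def2-SVP and 36.8 kcal/mol at B3LYP-D3(BJ)/def2-TZVP: it moves by -1.5 kcal/mol. Of its class 105 steps are computed alike: for them that move has a median of -1.6 kcal/mol, and eight of ten lie between -2.3 kcal/mol and -1.0 kcal/mol: this step lies inside that span. Take the barrier at B3LYP-D3(BJ)/def2-SVP of a next step computed alike and add the median of its class; the barrier at B3LYP-D3(BJ)/def2-TZVP should lie within 0.7 kcal/mol of that: the sum lay that near in eight of ten or more of the steps counted. On this step itself the barrier at B3LYP-D3(BJ)/def2-SVP lies 1.5 kcal/mol from the one at B3LYP-D3(BJ)/def2-TZVP; the median added brings it to 36.7 kcal/mol, 0.1 kcal/mol away: within the allowance. This step belongs to the 105 steps counted.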